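Notes on one step, read straight off the drawing: `C[C:5](Br)=[CH2:2].CC(C)[C:3](=[O:6])[O:8][OH:7]>>C[C@:5]1(Br)[CH2:2][O:7]1.CC(C)[C:3]([OH:6])=[O:8]`. In the alkene `[CH2:2]=[C:5](C)Br`, C5 carries a bromine and a methyl group and is double-bonded to C2, a bare methylene end. The other reactant, `CC(C)[C:3](=[O:6])[O:8][OH:7]`, is a peracid: an isopropyl group sits on C3, C3 also carries the carbonyl oxygen O6 and the oxygen O8, and O8 is bonded to O7, which holds H7. As drawn, from left to right, this step is an epoxidation of an alkene by a peracid (the Prilezhaev reaction). Two molecules stand on the product side. One, `C[C@:5]1(Br)[CH2:2][O:7]1`, is an epoxide, a three-membered ring of two carbons and one oxygen. The other, `CC(C)[C:3](=[O:8])[OH:6]`, is a carboxylic acid. O7 passes from O8 to the two alkene carbons: O7-O8 breaks, C2-O7 and C5-O7 form, and C2-C5 drops to a single bond. H7 passes from O7 to O6: O7-H7 breaks and H7-O6 forms. C3-O6 drops to a single bond and O8-C3 rises to a double bond, which makes O6 the hydroxyl oxygen of the acid and O8 its carbonyl oxygen. In the epoxide, C5 is bonded to four different groups and is drawn with one configuration. Each reaction energy is taken between the separate, relaxed molecules of the two sides; the geometries come from B3LYP-D3(BJ)/def2-SVP and stay the same at both levels; electronic energies in the gas phase are used throughout. From M06-2X/def2-TZVP to ωB97M-V/def2-TZVP this step's reaction energy goes from -52.6 kcal/mol to -49.6 kcal/mol: a shift of +3.0 kcal/mol. For this class (503 counted steps), the shift has a median of +3.1 kcal/mol, eight of ten from +2.5 kcal/mol to +3.8 kcal/mol; this step is among those counted and lies inside that span. With a further step of this class in hand, its reaction energy at M06-2X/def2-TZVP plus 3.1 kcal/mol stands for the one at ωB97M-V/def2-TZVP, allowing 0.7 kcal/mol, as far as that span reaches from the median; the margin is on the shift between the two levels alone, not on how accurate either level is. Applied to this step, the rule turns -52.6 kcal/mol into -49.5 kcal/mol (plus 3.1 kcal/mol), against -49.6 kcal/mol at ωB97M-V/def2-TZVP; the difference, 0.1 kcal/mol, is inside the margin.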